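`O=[c:5]1[o:3][n:8][c:1]([CH2:9]c2cccc(C(F)(F)F)c2)[o:2]1>>O=[C:5]=[O:3].FC(F)(F)c1cccc([CH2:9][N:8]=[C:1]=[O:2])c1`

`CCC(=O)[CH2:9][c:1]1[n:8][o:3][c:5](=O)[o:2]1>>CCC(=O)[CH2:9][N:8]=[C:1]=[O:2].O=[C:5]=[O:3]`

Taken from left to right as drawn, the one reaction is a loss of carbon dioxide from a dioxazolone to an isocyanate (the Lossen type) and so is the other.

Both the 3-(trifluoromethyl)phenyl member and the propanoyl member start from one molecule with a five-membered ring, drawn in the sequence C1, O2, C5, O3, N8; C5 carries an exocyclic oxygen and C1 carries the methylene carbon C9. The right-hand side of each reaction holds two molecules. One is carbon dioxide, made up of C5, O3 and the exocyclic oxygen. The other is the isocyanate, with the chain C9, N8, C1, O2. The ring is gone from the right-hand side. One new bond appears there: C9-N8, joining the methylene carbon to nitrogen. Three bonds of the left-hand side are lost: C9-C1, N8-O3 and C5-O2. As drawn, C1-O2 rises to a double bond, and O3-C5 rises to a double bond.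

The one group that is changed is the group on C9. In the 3-(trifluoromethyl)phenyl member it is that aryl group, bonded to C9 through a ring carbon, with the trifluoromethyl group in the meta position of the ring. In the propanoyl member it is the propanoyl group, bonded to C9 through its carbonyl carbon. C9 is an atom whose bonds change, and the group stands on it on both sides: on the left-hand side C9 links the group to C1 of the ring, on the right-hand side to N8 of the isocyanate.

Only the level changes; the reaction energies stay electronic and in the gas phase; a difference of 1.0 kcal/mol or less is too close to call; above that, the lower reaction energy is the more negative or less positive one; a reaction energy is, for both members, the difference between the separate, relaxed molecules of the two sides, left-hand side subtracted from right-hand side; structures are not part of the comparison: reactants and products are those optimised at B3LYP-D3(BJ)/def2-SVP for both levels.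

Taken at B3LYP/def2-SVP, the reaction energy is -42.0 kcal/mol in the 3-(trifluoromethyl)phenyl member's case and -44.7 kcal/mol in the propanoyl member's: a difference of 2.7 kcal/mol, and the propanoyl member lies lower.

The 3-(trifluoromethyl)phenyl member's reaction energy at B3LYP-D3(BJ)/def2-SVP amounts to -38.7 kcal/mol, the propanoyl member's to -41.7 kcal/mol: the propanoyl member is lower in reaction energy by 3.0 kcal/mol.

Subtracting the 3-(trifluoromethyl)phenyl member's reaction energy from the propanoyl member's gives the energy of a formal exchange: the propanoyl member's reaction forwards, the 3-(trifluoromethyl)phenyl member's backwards.

From B3LYP/def2-SVP to B3LYP-D3(BJ)/def2-SVP, +3.3 kcal/mol is the shift of the 3-(trifluoromethyl)phenyl member's reaction energy and +3.0 kcal/mol that of the propanoyl member's; the difference reads -2.7 kcal/mol at B3LYP/def2-SVP and -3.0 kcal/mol at B3LYP-D3(BJ)/def2-SVP and so changes by 0.3 kcal/mol.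

In this class, where 269 pairs of 190 reactions are counted, by size, reaction energies shift by 3.5 kcal/mol in the median and differences change by 0.1 kcal/mol; eight in ten differences change by no more than 0.3 kcal/mol; ranking is possible at B3LYP/def2-SVP for 106 pairs: at B3LYP-D3(BJ)/def2-SVP the ranking comes out the same in 96, opposite in none, too close to call in 10; that count includes this pair.

Given a further pair from this class, estimate the difference at B3LYP-D3(BJ)/def2-SVP by the one at B3LYP/def2-SVP; eight times out of ten the two lie within 0.3 kcal/mol; of the 106 ranked pairs the ranking survives in 96; one reaction energy alone shifts by 3.5 kcal/mol in the median, at least double the 0.1 kcal/mol of a difference; the counts compare one setting with the other and give no verdict on either level.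

This pair: a change of 0.3 kcal/mol in the difference, within the 0.3 kcal/mol that covers eight pairs in ten; at B3LYP/def2-SVP as at B3LYP-D3(BJ)/def2-SVP, the lower reaction energy belongs to the propanoyl member.

How often such an estimate holds was counted on some computed cases of the class; for further cases it may hold less often.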